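How high is the barrier of this step, if one saddle point can be quoted as several numbers?

Let us start with the drawing, `CC(=O)/[CH:1]=[N+:6](/C)[O-:8].CC[C:4](C)=[CH2:2]>>CC[C@:4]1(C)[O:8][N:6](C)[C@@H:1](C(C)=O)[CH2:2]1`. On C1 sit an acetyl group and a hydrogen, and C1 is joined by a double bond to N6, which carries a methyl group and O8. On the alkene, C2 is a bare methylene end and C4 carries a methyl and an ethyl group. As drawn, from left to right, this step is a 1,3-dipolar cycloaddition of a nitrone to an alkene. Two bonds form, C1-C2 and O8-C4. In the same step, C1-N6 drops to a single bond and C2-C4 drops to a single bond.

The forecaster reasoned that the acetyl group on C1 would lower the lowest unoccupied orbital of the nitrone. It thought that this would make the nitrone a better electrophilic partner for the alkyl-substituted alkene. Such a pairing should keep the barrier down. The forecaster reasoned that two pi bonds give way to two sigma bonds. It expected that exchange to release energy. It expected the quaternary C4 centre to temper that release.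

Now for the numbers, and for what each one counts. Unless something else is named, an energy here is an electronic energy at ωB97M-V/def2-TZVP on geometries from B3LYP-D3(BJ)/def2-SVP in the gas phase and a barrier is counted from the separated molecules. The calculation gives a barrier of 13.7 kcal/mol at ωB97M-V/def2-TZVP//B3LYP-D3(BJ)/def2-SVP in the gas phase, in electronic energy, above the separated molecules. The blind forecast of 15.5 kcal/mol for the barrier in electronic energy above the separated molecules at ωB97M-V/def2-TZVP//B3LYP-D3(BJ)/def2-SVP in the gas phase was 1.8 kcal/mol too high, which counts as a hit.

Where does the count begin? Move the zero to the reactant end of the path, and the same saddle point carries a barrier of 18.7 kcal/mol at ωB97M-V/def2-TZVP//B3LYP-D3(BJ)/def2-SVP in the gas phase, in electronic energy, above the complex of the two partners. For the level that made the geometries, counted from the complex of the two partners the barrier in electronic energy at B3LYP-D3(BJ)/def2-SVP in the gas phase is 6.5 kcal/mol higher than counted from the separated molecules. Keep basis-set superposition in mind: with a double-zeta basis, partners that sit close use each other's basis functions, so the complex and the saddle point both come out a few kcal/mol too low relative to the separated molecules.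

Now keep the geometries and change only the method. With the saddle point and the minima on both sides kept as optimised at B3LYP-D3(BJ)/def2-SVP, the barrier in electronic energy above the separated molecules in the gas phase comes to 9.3 kcal/mol at B3LYP-D3(BJ)/def2-SVP, 9.0 kcal/mol at B3LYP-D3(BJ)/6-31G(d), 14.1 kcal/mol at B3LYP-D3(BJ)/def2-TZVP, 12.5 kcal/mol at M06-2X/6-311+G(d,p) and 13.7 kcal/mol at ωB97M-V/def2-TZVP. Keeping the functional and changing the basis set, going from B3LYP-D3(BJ)/def2-SVP to B3LYP-D3(BJ)/6-31G(d)//B3LYP-D3(BJ)/def2-SVP, in electronic energy in the gas phase, moves the barrier, counted from the separated molecules, by 0.3 kcal/mol: the two values count as about the same. With that functional again, going from B3LYP-D3(BJ)/def2-SVP to B3LYP-D3(BJ)/def2-TZVP//B3LYP-D3(BJ)/def2-SVP, in electronic energy in the gas phase, raises the barrier, counted from the separated molecules, by 4.8 kcal/mol. Changing the functional and the basis set, going from B3LYP-D3(BJ)/def2-SVP to M06-2X/6-311+G(d,p)//B3LYP-D3(BJ)/def2-SVP, in electronic energy in the gas phase, raises the barrier, counted from the separated molecules, by 3.2 kcal/mol.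

Last, the solvent continuum enters, and each solvent comes with two models. The barrier, counted from the separated molecules, rises by 1.4 kcal/mol on the way from the gas phase into a conductor-like polarizable continuum model of toluene, at B3LYP-D3(BJ)/def2-SVP, in electronic energy, and the barrier, counted from the separated molecules, rises by 2.3 kcal/mol on the way from the gas phase into the SMD (solvation model based on density) continuum model of toluene, at B3LYP-D3(BJ)/def2-SVP, in electronic energy. The barrier, counted from the separated molecules, rises by 2.4 kcal/mol on the way from the gas phase into a conductor-like polarizable continuum model of acetonitrile, at B3LYP-D3(BJ)/def2-SVP, in electronic energy, and the barrier, counted from the separated molecules, rises by 2.8 kcal/mol on the way from the gas phase into the SMD (solvation model based on density) continuum model of acetonitrile, at B3LYP-D3(BJ)/def2-SVP, in electronic energy.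

That leaves the place where the step leads. The step shows a reaction energy of -22.6 kcal/mol at B3LYP-D3(BJ)/def2-SVP in the gas phase, in electronic energy, between the minima at the two ends of the path. It has a reaction energy of -30.1 kcal/mol at ωB97M-V/def2-TZVP//B3LYP-D3(BJ)/def2-SVP in the gas phase, in electronic energy, between the minima at the two ends of the path. It also has a reaction energy of -35.4 kcal/mol at ωB97M-V/def2-TZVP//B3LYP-D3(BJ)/def2-SVP in the gas phase, in electronic energy, between the separate, relaxed molecules of the two sides. The blind forecast of -28.0 kcal/mol for the reaction energy in electronic energy between the separate, relaxed molecules of the two sides at ωB97M-V/def2-TZVP//B3LYP-D3(BJ)/def2-SVP in the gas phase was 7.4 kcal/mol too high.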